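`[CH2:7]=[O+:5][O-:2].Fc1cc(F)cc(C[OH:9])c1`

Bonds to sort out by label: C7-O9, O2-H9 and O9-H9, in `[CH2:7]=[O+:5][O-:2].Fc1cc(F)cc(C[OH:9])c1>>Fc1cc(F)cc(C[O:9][CH2:7][O:5][OH:2])c1`. The step drawn here, read from left to right, is an addition of the O-H bond of a single water or alcohol molecule across a carbonyl oxide, computed in the gas phase.

The carbonyl oxide here is `[CH2:7]=[O+:5][O-:2]`: C7 is a methylene carbon with two hydrogens, double-bonded to O5, and O5 is bonded to the terminal oxygen O2. Formal charges as drawn: plus on O5, minus on O2. The alcohol is `[OH:9]Cc1cc(F)cc(F)c1`, a benzyl alcohol; O9 is its hydroxyl oxygen, carrying H9 and bonded to the benzylic methylene carbon, and the ring has two fluorines, each meta to that carbon. The product, `[OH:2][O:5][CH2:7][O:9]Cc1cc(F)cc(F)c1`, is one neutral molecule, a hydroperoxide that is also an ether. New on this side: C7-O9 forms, joining the alcohol oxygen to the methylene carbon, and O2-H9 forms, giving a terminal hydroperoxide group. Gone: O9-H9 breaks, H9 passing from O9 to O2. C7-O5 drops to a single bond, and the two formal charges are gone. C7 now carries two oxygens, O9 and O5, along with its two hydrogens, and O9 links the benzylic carbon to C7.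

The geometries come from B3LYP-D3(BJ)/def2-SVP and stay the same at both levels; the energies are electronic, in the gas phase; a reaction energy is the difference between the separate, relaxed molecules of the two sides. This step's reaction energy reads -50.9 kcal/mol at B3LYP/def2-SVP and -55.7 kcal/mol at B3LYP-D3(BJ)/def2-SVP, a shift of -4.8 kcal/mol. Within the class, over 95 counted steps, the median shift is -4.5 kcal/mol, with eight of ten between -6.9 kcal/mol and -2.8 kcal/mol; this step, one of those counted, lies inside that span. On a further step of the class, the estimate of the reaction energy at B3LYP-D3(BJ)/def2-SVP is the value at B3LYP/def2-SVP less 4.5 kcal/mol, allowing 2.4 kcal/mol (how far that span reaches from its median); that margin is on the change of level alone. This step by the rule: -50.9 kcal/mol less 4.5 kcal/mol comes to -55.4 kcal/mol; the calculation at B3LYP-D3(BJ)/def2-SVP has -55.7 kcal/mol, 0.3 kcal/mol away, inside the margin.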